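`C/[C:6](=[N:9]\c1ccc(F)cc1)[O:5][c:2]1ccccc1`

The bond to be made is C2-N9 and the bond to be broken is C2-O5, in the reaction `C/[C:6](=[N:9]\c1ccc(F)cc1)[O:5][c:2]1ccccc1>>C[C:6]([N:9](c1ccc(F)cc1)[c:2]1ccccc1)=[O:5]`. The step drawn here, read from left to right, is a Chapman rearrangement. The reactant is a neutral aryl imidate. Its central carbon, C6, carries a methyl group, the oxygen O5 by a single bond and the nitrogen N9 by a double bond. O5 links C6 to C2, a carbon of an otherwise unsubstituted phenyl ring; the other five ring carbons each carry hydrogen. N9 has no hydrogen: beside its double bond to C6 it has a single bond to a second ring, a para-fluorophenyl ring, whose fluorine stands on the ring carbon opposite the one bonded to N9. The four reacting atoms thus lie in one chain, C2, O5, C6, N9, and the two ends of that chain, C2 and N9, are not bonded to each other in the reactant. Two further bonds of the chain change their order: O5-C6 rises to a double bond and C6-N9 drops to a single bond. No formal charge stands on any atom on either side of the arrow. The methyl group stays on C6, and the para-fluorophenyl ring stays on N9 with its carbon-fluorine bond untouched. The product is a tertiary amide: C2 now bears nitrogen in place of oxygen, N9 bears three single bonds, to the phenyl ring, the para-fluorophenyl ring and C6, and O5 is a carbonyl oxygen bonded to C6 alone. Both barriers count from the reactant at its lowest located minimum, at B3LYP-D3(BJ)/def2-SVP in the gas phase, with geometries and harmonic frequencies of that level; in this class one molecule passes through the saddle point. The energy that vibrations keep at absolute zero, the zero-point energy, differs between starting point and saddle point: that difference is added. A correction of -1.7 kcal/mol leads from 41.8 kcal/mol in electronic energy to 40.1 kcal/mol with zero-point energy. 127 reactions counted for the class: a median correction of -1.7 kcal/mol, four in five between -1.9 kcal/mol and -1.4 kcal/mol. Taking 1.7 kcal/mol off the electronic barrier of each of these reactions gave the one with zero-point energy to within 0.3 kcal/mol in at least four cases in five: the margin to keep. Here: 41.8 kcal/mol less 1.7 kcal/mol leaves 40.1 kcal/mol, against 40.1 kcal/mol computed: 0.0 kcal/mol apart, inside the margin.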